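What happens to the atoms in this step, and how much does its barrier depend on the way it is calculated?

Start with the drawing, and with the groups on its reacting atoms: `CO/[CH:2]=[CH:4]/[CH:3]=[CH:9]/C.N#C[C:5]#[CH:1]>>CO[C@@H:2]1[CH:4]=[CH:3][C@H:9](C)[C:5](C#N)=[CH:1]1`.

The step drawn here, read from left to right, is a Diels-Alder reaction with an alkyne as the dienophile.

The diene is `CO/[CH:2]=[CH:4]/[CH:3]=[CH:9]/C`. Its four reacting carbons lie in a chain in the order C2, C4, C3, C9, with a double bond between C2 and C4, a single bond between C4 and C3, and a double bond between C3 and C9. Each end of the chain carries a group: C2 bears a methoxy group, joined through its oxygen, and C9 bears a methyl group. Each of the four carbons also bears one hydrogen, and both double bonds are drawn trans.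

The alkyne is `N#C[C:5]#[CH:1]`. Its triple bond lies between C5 and C1. C5 bears the cyano group, and C1 bears one hydrogen. The carbon-nitrogen triple bond of the cyano group stands on neither list of changes, and it is drawn unchanged in the product.

Now the bonds. Two new bonds form: C9-C5 joins the methyl end of the diene to the cyano-bearing carbon of the alkyne, and C2-C1 joins the methoxy end to the carbon that bears the hydrogen. In the same step, C4-C2 drops to a single bond, C9-C3 drops to a single bond, C3-C4 rises to a double bond, and C5-C1 drops from a triple to a double bond.

The product, `CO[C@@H:2]1[CH:4]=[CH:3][C@H:9](C)[C:5](C#N)=[CH:1]1`, has a new six-membered ring of carbon atoms. C2 now bears the methoxy group and a hydrogen, C9 bears the methyl group and a hydrogen, and both are drawn as stereocentres.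

Geometries from B3LYP-D3(BJ)/def2-SVP; on them electronic energies in the gas phase, barriers from the separated molecules.

The barrier of this step: 17.9 kcal/mol at M06-2X/def2-TZVP; 18.5 kcal/mol at ωB97M-V/def2-TZVP; the move, +0.6 kcal/mol.

Of its class 78 steps are computed alike: for them that move has a median of +0.1 kcal/mol, and eight of ten lie between -0.5 kcal/mol and +0.7 kcal/mol: this step lies inside that span.

The class's median move, +0.1 kcal/mol, is small: what counts on a next step of this class computed alike is the allowance: the barrier at M06-2X/def2-TZVP with the median added came within 0.6 kcal/mol of the barrier at ωB97M-V/def2-TZVP in eight of ten or more of these steps.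

On this step itself 17.9 kcal/mol with the median added gives 18.0 kcal/mol, 0.5 kcal/mol from the 18.5 kcal/mol at ωB97M-V/def2-TZVP: within that allowance.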